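The forecaster saw the two structures, the bonds that change, the level and the medium, and it saw no number from the calculation. Partner A is `[CH2:6]=[C:9](N)O`, which bears C6 and C9, and partner B is `[CH2:5]=[N:2]C`, which bears N2 and C5. On the drawing, C6 and C9 are joined by a double bond, and C9 carries an amino group and a hydroxyl group. C5 and N2 are joined by a double bond as well, and N2 carries a methyl group. C5-C6 forms and N2-C9 forms, which closes a four-membered ring of N2, C5, C6 and C9. C9-C6 drops to a single bond, and C5-N2 drops to a single bond. The amino and hydroxyl groups stay on C9 in the ring.

The forecaster thought that a concerted meeting of two plain double bonds would be disfavored by the orbitals. The forecaster assumed strong polarization in both partners, and it reasoned that this would change the picture. The forecaster pictured the amino and hydroxyl groups pushing electrons through C9 to C6. It expected C6 to attack C5 of partner B. The forecaster reasoned that this push would leave positive character on C9, and that N2 would then capture it to close the ring. The forecaster judged that the push from one partner and the pull of the other should lower the cost. It also reasoned that the four-membered ring and the separated charges would still exact a price. The forecaster concluded with a single figure for the barrier from these two arguments. The forecaster expected C5-C6 to be clearly on its way at the transition state and N2-C9 to be still long. It reasoned that one bond would be partly formed and the other only loosely engaged. The forecaster concluded that the transition state would be central overall with the ring closure trailing.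

Now the calculation, and the cost comes first. Unless something else is named, an energy here is an electronic energy at B3LYP-D3(BJ)/def2-SVP in the gas phase, and a barrier is counted from the complex of the two partners. Over the whole step the calculation has a reaction energy in electronic energy between the minima at the two ends of the path at B3LYP-D3(BJ)/def2-SVP in the gas phase that comes to -9.8 kcal/mol. Both partners have to pay to reach the saddle point. The electronic distortion energy of partner B at B3LYP-D3(BJ)/def2-SVP in the gas phase, 28.5 kcal/mol, is larger than that of partner A, 21.5 kcal/mol. The energy account closes with a barrier in electronic energy above the complex of the two partners at B3LYP-D3(BJ)/def2-SVP in the gas phase that comes to 48.7 kcal/mol. The blind forecast of 27.0 kcal/mol for the barrier in electronic energy above the complex of the two partners at B3LYP-D3(BJ)/def2-SVP in the gas phase was 21.7 kcal/mol too low.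

Next comes the geometry of the saddle point, the part worth sketching. The optimised structure has C5-C6 measuring 1.67 Å at the transition state. The forecast of 2.05 Å for C5-C6 was 0.38 Å too long. For scale, the path ends with C5-C6 measuring 1.54 Å at the product end of the path. The same structure has N2-C9 measuring 2.54 Å at the transition state. The forecast of 2.55 Å for N2-C9 was 0.01 Å too long, which counts as a hit. The path finishes with N2-C9 measuring 1.49 Å at the product end of the path.

Then the electrons. The charges are IAO charges and the bond orders are of Wiberg's kind, in the IAO basis. Between the two molecules, partner A has given up 0.62 e of charge at the transition state, and partner B has taken up 0.62 e of charge at the transition state. For the nitrogen of the new ring, the calculation has N2 with a charge of -0.24 e at the reactant end of the path and N2 with a charge of -0.63 e at the transition state. Of the two orbital gaps, the gap from the HOMO of partner A to the LUMO of partner B, 5.4 eV, is smaller than the gap from the HOMO of partner B to the LUMO of partner A, 8.0 eV.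

What remains is how much bonding is in place at the saddle point. The two new bonds show a C5-C6 bond order of 0.77 at the transition state and an N2-C9 bond order of 0.07. The two drawn double bonds show a C9-C6 bond order of 1.07 and a C5-N2 bond order of 1.20. C5-C6 has covered 77% of the way to its product bond order, and N2-C9 has covered 7% of the way to its product bond order. The two forming bonds have made 42% of their change in bond order on average. The blind forecast that the transition state would be central holds: this is a central transition state.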